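`CC[C:8]#[N+:2][CH2-:9].CC(C)[C:6]#[CH:5]>>CC[C:8]1=[N:2][CH2:9][CH:5]=[C:6]1C(C)C`

`CC[C:8]#[N+:2][CH2-:9].c1csc([C:6]#[CH:5])c1>>CC[C:8]1=[N:2][CH2:9][CH:5]=[C:6]1c1cccs1`

Each of the two reactions drawn here, read from left to right, is a 1,3-dipolar cycloaddition of a nitrile ylide to an alkyne.

The single change between the two structures is the group on C6: the isopropyl member carries an isopropyl group there, joined through its central carbon, and the 2-thienyl member carries a 2-thienyl group, a five-membered sulfur ring joined through the ring carbon next to sulfur. The nitrile ylide is the same molecule in both members. An ethyl group stands on C8, C8 is triple-bonded to N2, which carries the positive charge as drawn, and N2 is bonded to C9, a methylene carbon with the negative charge. Each alkyne is terminal, with C5 bearing one hydrogen and C6 bearing the varied group. In both members two bonds form, C8-C6 and C9-C5, and no bond breaks. C6-C5 goes from a triple bond to a double bond. The varied group stands directly on a reacting atom, one that gains a bond. Each product is a five-membered ring with one nitrogen in it. The ring runs through N2, C9, C5, C6 and C8. The ethyl group stays on C8, the varied group stays on C6, and C5 keeps its hydrogen. The ring holds two double bonds, one between carbon and nitrogen and one between carbon and carbon.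

Each structure is optimised at B3LYP-D3(BJ)/def2-SVP, and the harmonic frequencies are computed on it at the same level; the level B3LYP-D3(BJ)/def2-SVP and the gas phase apply to every barrier here; for either member a barrier is the height above the separated molecules; a gap is called only where it is larger than 1.0 kcal/mol; 298.15 K and 1 atm, ideal gas, are the conditions of the free energies; the free energy, unlike the electronic energy, counts that two separate molecules give up free motion to reach one saddle point. The barriers in electronic energy are 5.8 kcal/mol for the isopropyl member and 3.9 kcal/mol for the 2-thienyl member: the 2-thienyl member has the lower barrier, by 1.9 kcal/mol. In free energy, the isopropyl member has a barrier of 18.3 kcal/mol and the 2-thienyl member one of 15.5 kcal/mol; the gap is 2.8 kcal/mol, and the lower barrier is the 2-thienyl member's. With the change of the kind of energy the isopropyl member's barrier moves by +12.5 kcal/mol and the 2-thienyl member's by +11.6 kcal/mol; taken as the 2-thienyl member's barrier less the isopropyl member's, the gap is -1.9 kcal/mol in electronic energy and -2.8 kcal/mol in free energy, a move of 0.9 kcal/mol. Over 164 counted pairs, made of 191 reactions of this class, the median size of a barrier's move is 12.4 kcal/mol, that of a gap's move 0.5 kcal/mol; 1.1 kcal/mol or less is the move of eight gaps in ten; among the 113 pairs with a called gap in electronic energy the order is the same in free energy for 100, the other way round for 1 and too close to call for 12; the count takes in this pair too. When a further pair of the class is taken up, the gap in free energy is estimated as the gap in electronic energy, plus or minus 1.1 kcal/mol in eight cases of ten; a barrier by itself moves by 12.4 kcal/mol in the median, at least twice as far as a gap (0.5 kcal/mol); what is counted is what the change of the kind of energy does to a pair's gap, not the error of the harmonic treatment. For this pair the gap's move is 0.9 kcal/mol: within the 1.1 kcal/mol that covers eight cases of ten; the pair's order holds: the 2-thienyl member has the lower barrier in electronic energy and in free energy.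

How often such an estimate holds was counted on some computed cases of the class; for further cases it may hold less often.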